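The question is which bonds change in `CN(C)c1c[c:8]([O:4][CH2:5][CH:6]=[CH2:9])[cH:7][cH:3][cH:10]1>>CN(C)C1=C[C:8](=[O:4])[C@H:7]([CH2:9][CH:6]=[CH2:5])[CH:3]=[CH:10]1` and what barrier that step has. In the reactant `[CH2:9]=[CH:6][CH2:5][O:4][c:8]1[cH:7][cH:3][cH:10]c(N(C)C)c1`, C8 of the benzene ring carries the oxygen O4, and O4 carries an allyl chain: C5 is the methylene bonded to O4, and a double bond joins C6 to the terminal carbon C9. C7, next to C8 in the ring, carries a hydrogen, and the ring carbon across from C7 carries the dimethylamino group. As drawn, from left to right, this step is a Claisen-type [3,3]-sigmatropic rearrangement of an allyl vinyl or allyl aryl ether, sulfide or amine. The product `[CH2:5]=[CH:6][CH2:9][C@@H:7]1[CH:3]=[CH:10]C(N(C)C)=C[C:8]1=[O:4]` is a six-membered ring ketone with an allyl group on C7. C7-C9 forms, joining the terminal carbon of the chain to the ring, and O4-C5 breaks. C8-O4 rises to a double bond, C7-C8 drops to a single bond, C7-C3 drops to a single bond, and C3-C10 rises to a double bond. In the chain, C6-C9 drops to a single bond and C5-C6 rises to a double bond, with C5 as the terminal methylene of the product's allyl group. C7 bears a hydrogen, C8, C3 and C9, and is drawn as a stereocentre. The barriers told here are electronic energies, all at B3LYP-D3(BJ)/def2-SVP; each barrier stands above the reactant at its lowest located minimum; no structure was relaxed in a solvent model: each such model acts on the gas-phase geometries as they are. For this step the calculation gives a barrier of 33.0 kcal/mol in the gas phase and of 32.0 kcal/mol in a conductor-like polarizable continuum model of toluene, and the shift is -1.0 kcal/mol. In the class as counted, 2,229 steps, the same change of medium shifts the barrier by -0.6 kcal/mol in the median, and by -1.1 kcal/mol to -0.1 kcal/mol in eight of ten; this step, itself counted, lies within that span. Should a further step of the class come up, to get the barrier in the conductor-like model of toluene, take 0.6 kcal/mol off the one in the gas phase, plus or minus 0.5 kcal/mol, the span's greatest distance from the median; the margin is as wide as the shift scatters in the class and says nothing of a model's accuracy; with 0.5 kcal/mol of margin on 0.6 kcal/mol, eight cases of ten share the sign of the shift, while its size runs from -1.1 kcal/mol to -0.1 kcal/mol. For the step at hand, 33.0 kcal/mol less 0.6 kcal/mol gives 32.4 kcal/mol, while the conductor-like model of toluene gives 32.0 kcal/mol; the two lie 0.4 kcal/mol apart, inside the margin; without the 0.6 kcal/mol of the rule the gap is 1.0 kcal/mol.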